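The forecaster could see the two drawn molecules, the product and the list of bonds that change; it could see no energy, no length and no bond order. On the drawing, partner A is `[N-:8]=[N+:4]=[N:7]c1ccc(C(F)(F)F)cc1`, which bears N4, N7 and N8, and partner B is `[CH2:9]=[CH:1]OC`, which bears C1 and C9. In partner A the three nitrogens stand in a row, with N7 joined to the aryl ring that bears the trifluoromethyl group, N4 in the middle and N8 at the open end. In partner B the methoxy group sits on C1, and C9 is the methylene end. The reaction is `FC(F)(F)c1ccc([N:7]=[N+:4]=[N-:8])cc1.CO[CH:1]=[CH2:9]>>CO[C@H:1]1[N:8]=[N:4][N:7](c2ccc(C(F)(F)F)cc2)[CH2:9]1`. Two new bonds are needed, one from N7 to C9 and one from N8 to C1, and the product `CO[C@@H]1CN(c2ccc(C(F)(F)F)cc2)N=N1` is a ring of five atoms.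

The forecaster reasoned that the methoxy group would push electrons into the double bond and toward the methylene end. It reasoned that the trifluoromethyl-substituted ring would pull electrons out of the nitrogen chain, and, mistakenly, that the empty orbital would weigh most on the aryl-bearing nitrogen; in an azide it weighs more on the terminal nitrogen. On that mistaken premise, the strongest pairing was expected between the aryl-bearing nitrogen and the methylene carbon. The forecaster concluded that this contact should be the shorter of the two at the saddle point, and that the contact between the terminal nitrogen and the methoxy-bearing carbon should still be longer. The forecaster thought that such a push-pull match would ease the climb compared with an unactivated pair, and that the cost of bringing the two molecules together would already be paid in the starting complex. With one bond expected to be further on than the other and the nitrogen chain expected to be only partly bent, the forecaster judged that the transition state would be central.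

Now to the optimised saddle point, where the reacting atoms form a ring of five atoms. The bond at the aryl nitrogen comes out with N7-C9 at 2.13 Å at the transition state. For this distance, the forecast of 2.05 Å for N7-C9 came out 0.08 Å too short, which counts as a hit. The other contact has N8-C1 at 2.16 Å. The forecast of 2.40 Å for N8-C1 came out 0.24 Å too long.

How far have the bonds come at that point? A word on terms: by bond order is meant the Wiberg bond order in the IAO basis, by charge the IAO charge, at B3LYP-D3(BJ)/def2-SVP. The calculation finds a bond order of 0.34 for N7-C9 at the transition state and a bond order of 0.34 for N8-C1. Counted as progress, the two forming bonds have made 35% of their change in bond order on average. The vibration that carries the system over the top has a single imaginary frequency of 377i cm-1. As to where the saddle point lies along the way, the blind forecast that the transition state would be central does not hold: the transition state is early.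

Which way do the electrons go? In the orbital energies, the gap from the HOMO of partner B to the LUMO of partner A at B3LYP-D3(BJ)/def2-SVP, 4.5 eV, is smaller than the gap from the HOMO of partner A to the LUMO of partner B at B3LYP-D3(BJ)/def2-SVP, 7.5 eV. At the saddle point, partner B has given up 0.15 e of charge at the transition state.

That leaves the height of the climb. The convention for the energies: the level is ωB97M-V/def2-TZVP//B3LYP-D3(BJ)/def2-SVP in the gas phase and the energies are given in electronic energy, unless something else is named; a barrier is counted from the complex of the two partners. Bending the partners has its price: the electronic distortion energy of partner A at B3LYP-D3(BJ)/def2-SVP in the gas phase, 23.9 kcal/mol, is larger than that of partner B, 9.5 kcal/mol. Set against this stands an electronic interaction energy of -16.4 kcal/mol between the two distorted partners at the transition state at B3LYP-D3(BJ)/def2-SVP in the gas phase. Counted from the free molecules, the geometry level gives a barrier in electronic energy above the separated molecules at B3LYP-D3(BJ)/def2-SVP in the gas phase that comes to 16.9 kcal/mol. The ring closure ends with a reaction energy of -26.9 kcal/mol in electronic energy between the minima at the two ends of the path at ωB97M-V/def2-TZVP//B3LYP-D3(BJ)/def2-SVP in the gas phase. From the complex, the computed result is a barrier in electronic energy above the complex of the two partners at ωB97M-V/def2-TZVP//B3LYP-D3(BJ)/def2-SVP in the gas phase that comes to 26.4 kcal/mol. On this height, the blind forecast of 15.5 kcal/mol for the barrier in electronic energy above the complex of the two partners at ωB97M-V/def2-TZVP//B3LYP-D3(BJ)/def2-SVP in the gas phase came out 10.9 kcal/mol too low.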